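I count four ways for a methoxy-bearing furan ring to add across an aldehyde: how do they differ, and how high is each barrier?

Let us go slowly and look at the drawings. The ring partner is `CO[c:1]1o[cH:6][cH:2][cH:5]1`. The methoxy group sits on C1, next to the ring oxygen. On the other side of that ring oxygen lies C6, which carries a hydrogen. C2 and C5 are the ring carbons between those two ends. The other partner is `COCC[CH:3]=[O:4]`. Here C3 is the aldehyde carbon, doubly bonded to O4, and it bears a hydrogen and a methoxyethyl chain.

Two bonds form on every path, one to C3 and one to O4, and they close across the two ends of the ring. That leaves two pairings. In the meta pairing C6-C3 and C1-O4 form, as drawn here for the endo meta path: `CO[c:1]1o[cH:6][cH:2][cH:5]1.COCC[CH:3]=[O:4]>>COCC[C@H:3]1[C@@H:6]2O[C@@:1](OC)([CH:5]=[CH:2]2)[O:4]1`. In the ortho pairing C1-C3 and C6-O4 form, as drawn here for the exo ortho path: `CO[c:1]1o[cH:6][cH:2][cH:5]1.COCC[CH:3]=[O:4]>>COCC[C@H:3]1[C@@:1]2(OC)O[C@H:6]([CH:2]=[CH:5]2)[O:4]1`. Each pairing goes by two names, endo and exo, which makes four paths. The endo meta path leads to `COCC[C@@H:3]1[O:4][C@:1]2(OC)[CH:5]=[CH:2][C@H:6]1O2`, the exo ortho path to `COCC[C@@H:3]1[O:4][C@H:6]2[CH:2]=[CH:5][C@:1]1(OC)O2`, the exo meta path to `COCC[C@@H:3]1[O:4][C@@:1]2(OC)[CH:5]=[CH:2][C@@H:6]1O2` and the endo ortho path to `COCC[C@H:3]1[O:4][C@H:6]2[CH:2]=[CH:5][C@:1]1(OC)O2`. On all four, C2-C5 gains double-bond character, while C6-C2, C5-C1 and C3-O4 each drop to a single bond. At the transition state the reacting atoms form a ring of six atoms.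

A forecaster who saw only these drawings would start from the methoxy group. The forecaster reasoned that the methoxy group on C1 would push electron density toward C6 and that C6 would suit the aldehyde carbon C3 best. It reasoned that the methoxy oxygen would support C1 on the meta paths. The forecaster expected that the ortho paths would force the carbon-carbon bond onto the substituted C1 and would leave C6 without that support. It thought that both ortho paths would sit above both meta paths. The forecaster argued that an endo approach would cost energy by tucking the chain toward the ring and that an exo approach would keep it clear. It thought that the endo ortho chain would also lie near the methoxy group on C1. The forecaster expected that the barriers would rise in the order exo meta, endo meta, exo ortho, endo ortho.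

Now the barriers. The setting, unless another is named: electronic energy, ωB97M-V/def2-TZVP//B3LYP-D3(BJ)/def2-SVP, the gas phase, with a barrier measured from the separated molecules. The blind forecast that the barriers would rise in the order the exo meta path, the endo meta path, the exo ortho path and the endo ortho path does not hold: in rising order of the barrier in electronic energy above the separated molecules at ωB97M-V/def2-TZVP//B3LYP-D3(BJ)/def2-SVP in the gas phase: the endo meta path, 17.0 kcal/mol, and the exo meta path, 17.2 kcal/mol, about the same; the endo ortho path, 24.7 kcal/mol; the exo ortho path, 27.5 kcal/mol.

Look at the two meta paths side by side: the barrier in electronic energy above the separated molecules at ωB97M-V/def2-TZVP//B3LYP-D3(BJ)/def2-SVP in the gas phase of the endo meta path and that of the exo meta path lie 0.2 kcal/mol apart, which counts as about the same. The endo meta path and the exo meta path lie too close to name a winner. Set against the endo ortho path, the barrier in electronic energy above the separated molecules at ωB97M-V/def2-TZVP//B3LYP-D3(BJ)/def2-SVP in the gas phase of the endo meta path lies 7.7 kcal/mol below that of the endo ortho path. Set against the exo ortho path, the barrier in electronic energy above the separated molecules at ωB97M-V/def2-TZVP//B3LYP-D3(BJ)/def2-SVP in the gas phase of the endo meta path lies 10.5 kcal/mol below that of the exo ortho path.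

Next come the transition states themselves. Bond orders are Wiberg bond orders in the IAO basis and charges are IAO charges, at B3LYP-D3(BJ)/def2-SVP. The transition state is central in all four paths. In the meta pairing, the two forming bonds have made 47% of their change in bond order on average at the transition state of the endo meta path, and the two forming bonds have made 46% of their change in bond order on average at the transition state of the exo meta path. In the ortho pairing, the two forming bonds have made 50% of their change in bond order on average at the transition state of the endo ortho path, and the two forming bonds have made 52% of their change in bond order on average at the transition state of the exo ortho path.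

Now compare the two forming bonds with each other: in rising order of the synchronicity at the transition state: the exo meta path, 0.59, and the endo meta path, 0.60, about the same; the endo ortho path, 0.86, and the exo ortho path, 0.87, about the same. For the meta pairing we can name the bond in front: C6-C3 is further along than C1-O4 at the transition state of the endo meta path, and C6-C3 is further along than C1-O4 at the transition state of the exo meta path.

Charges on the two ends of the ring are worth a look as well. The calculation has 0.49 e on C1 at the transition state of the endo meta path and 0.02 e on C6. Beside these stand 0.48 e on C1 at the transition state of the exo meta path and 0.02 e on C6. The ortho pairing shows 0.33 e on C1 at the transition state of the endo ortho path and 0.18 e on C6. Its exo form shows 0.35 e on C1 at the transition state of the exo ortho path and 0.17 e on C6.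

What about the aldehyde carbon? In rising order of the charge on C3 at the transition state: the exo ortho path, 0.10 e, and the endo ortho path, 0.11 e, about the same; the endo meta path, 0.15 e, and the exo meta path, 0.15 e, about the same. Does that charge go along with the barrier? Among the four paths, in every pair that differs in both, the lower barrier in electronic energy above the separated molecules at ωB97M-V/def2-TZVP//B3LYP-D3(BJ)/def2-SVP in the gas phase goes with the more positive charge on C3 at the transition state; in one further pair the barrier differs though that charge does not.

Now the aldehyde oxygen. In rising order of the charge on O4 at the transition state: the endo meta path, -0.57 e, and the exo meta path, -0.57 e, about the same; the exo ortho path, -0.48 e, and the endo ortho path, -0.47 e, about the same. Does the charge on O4 go along with the barrier? Among the four paths, in every pair that differs in both, the lower barrier in electronic energy above the separated molecules at ωB97M-V/def2-TZVP//B3LYP-D3(BJ)/def2-SVP in the gas phase goes with the more negative charge on O4 at the transition state; in one further pair the barrier differs though that charge does not.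

Now the reaction energies. In rising order of the reaction energy in electronic energy between the separate, relaxed molecules of the two sides at ωB97M-V/def2-TZVP//B3LYP-D3(BJ)/def2-SVP in the gas phase: the exo meta path, -7.0 kcal/mol; the endo meta path, -5.5 kcal/mol; the exo ortho path, -1.6 kcal/mol, and the endo ortho path, -1.4 kcal/mol, about the same. Does the reaction energy go along with the barrier? Among the four paths, in every pair that differs in both, the lower barrier in electronic energy above the separated molecules at ωB97M-V/def2-TZVP//B3LYP-D3(BJ)/def2-SVP in the gas phase goes with the lower reaction energy between the separate, relaxed molecules of the two sides; in one further pair the barrier differs though the reaction energy does not.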